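Look at the reactant before anything else, `C=[C:7]([O:1]O)/[CH:4]=[CH:2]\N`. C7 carries a terminal methylene group and the hydroperoxy group, bound through O1. Next to C7 sits C4, and C4 is double-bonded to C2, which bears the amino group. Now look at the product, `C=[C:7]=[CH:4][CH:2](N)[O:1]O`. Where is the hydroperoxy group now? It sits on C2, beside the amino group, and C7 has become the middle carbon of an allene.

So you can read the bond changes straight off the two drawings. C2-O1 forms. C7-O1 breaks. C4-C2 drops to a single bond, and C7-C4 rises to a double bond. The oxygen-oxygen bond and the amino group stay as they are drawn. Which atoms are involved at the saddle point? O1, C7, C4 and C2, and there the reacting atoms form a ring of four atoms.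

The saddle point and the minima on both sides of it were optimised at B3LYP-D3(BJ)/def2-SVP; each further level is a single point on those same geometries. That leaves you with questions. How high is the climb for moving O1 from C7 to C2? What does the barrier come to when the level is changed? And where does the product end of the path lie?

You need a convention before any energy: unless something else is named, an energy here is an electronic energy at B3LYP-D3(BJ)/def2-SVP in the gas phase, and a barrier is counted from the minimum at the reactant end of the path.

Take the barrier to begin with. For this oxygen shift, on the geometries optimised at B3LYP-D3(BJ)/def2-SVP, the saddle point's and those of the minima on both sides, the barrier in electronic energy above the minimum at the reactant end of the path in the gas phase comes to 62.5 kcal/mol at B3LYP-D3(BJ)/def2-SVP, 68.2 kcal/mol at M06-2X/def2-TZVP and 63.1 kcal/mol at ωB97M-V/def2-TZVP.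

Now the product side, level by level. At the geometry's own level you find a reaction energy in electronic energy between the minima at the two ends of the path at B3LYP-D3(BJ)/def2-SVP in the gas phase that comes to 21.4 kcal/mol. The next level in line yields a reaction energy in electronic energy between the minima at the two ends of the path at M06-2X/def2-TZVP//B3LYP-D3(BJ)/def2-SVP in the gas phase that comes to 17.4 kcal/mol. The third one gives a reaction energy in electronic energy between the minima at the two ends of the path at ωB97M-V/def2-TZVP//B3LYP-D3(BJ)/def2-SVP in the gas phase that comes to 16.6 kcal/mol.

What remains is how the barrier moves against the geometry's own level, in the same order of levels. You can note that going from B3LYP-D3(BJ)/def2-SVP to M06-2X/def2-TZVP//B3LYP-D3(BJ)/def2-SVP, in electronic energy in the gas phase, raises the barrier, counted from the minimum at the reactant end of the path, by 5.7 kcal/mol. For the other level, going from B3LYP-D3(BJ)/def2-SVP to ωB97M-V/def2-TZVP//B3LYP-D3(BJ)/def2-SVP, in electronic energy in the gas phase, moves the barrier, counted from the minimum at the reactant end of the path, by 0.6 kcal/mol, which counts as about the same.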